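Start with the drawing: `C[CH:3]=[N+:1]=[N-:6].FC(F)[C:2]#[CH:4]>>C[C@@H:3]1[N:1]=[N:6][C:2](C(F)F)=[CH:4]1`. Which groups sit on the atoms that react? You see a methyl group and a hydrogen on C3, a difluoromethyl group on C2 and a hydrogen on C4, while N1 and N6 carry no group at all. The step drawn here, read from left to right, is a 1,3-dipolar cycloaddition of a diazo compound to an alkyne. Partner A is `C[CH:3]=[N+:1]=[N-:6]`, which bears N1, C3 and N6, and partner B is `[CH:4]#[C:2]C(F)F`, which bears C2 and C4.

Which bonds have to change? Two new bonds form, C3-C4 and N6-C2, and the product is a five-membered ring. C3-N1 drops to a single bond, and C4-C2 drops to a double bond.

What would you expect from these structures? The forecaster reasoned that the methyl group would raise the highest occupied orbital of partner A, with C3 as its nucleophilic end. The forecaster argued that the difluoromethyl group would lower the empty orbital of partner B, and it expected the largest coefficient of that orbital on C4. It concluded that C3-C4 should be shorter and further along than N6-C2 at the transition state. The forecaster thought that a narrowed orbital gap would keep the barrier moderate. It guessed a length for each forming bond and a height for the barrier.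

Now the transition state. How long are the two forming bonds there? The optimised structure has C3-C4 at 2.23 Å and N6-C2 at 2.40 Å at the transition state. The forecast of 2.25 Å for C3-C4 proved 0.02 Å too long, which counts as a hit. As for the nitrogen end, the forecast of 2.55 Å for N6-C2 proved 0.15 Å too long, which counts as a hit. Go to the far end of the path and you meet C3-C4 measuring 1.49 Å at the product end of the path and N6-C2 measuring 1.43 Å.

How far have these bonds come? Charges are IAO charges and bond orders are Wiberg bond orders in the IAO basis, at B3LYP-D3(BJ)/def2-SVP. C3-C4 has made 29% of its change in bond order at the transition state, and N6-C2 has made 19% of its change in bond order. The transition state is early. The blind forecast that C3-C4 would be further along than N6-C2 at the transition state has the numbers leaning its way: they put C3-C4 ahead, though not by enough on every measure for a firm call.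

Which partner gives electrons? Partner A has given up 0.15 e of charge at the transition state, and partner B has taken up 0.15 e of charge at the transition state.

What does it cost to bend each partner into shape? One convention comes in here: the level is PBE0-D3(BJ)/def2-TZVP//B3LYP-D3(BJ)/def2-SVP in the gas phase, the energies are given in electronic energy and a barrier is counted from the separated molecules, unless something else is named. The bill for partner A is 13.6 kcal/mol of electronic energy to distort partner A into its transition-state shape at B3LYP-D3(BJ)/def2-SVP in the gas phase. Partner B asks for 7.9 kcal/mol of electronic energy to distort partner B into its transition-state shape at B3LYP-D3(BJ)/def2-SVP in the gas phase. Against these stands an electronic interaction energy of -14.2 kcal/mol between the two distorted partners at the transition state at B3LYP-D3(BJ)/def2-SVP in the gas phase.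

So how high is the barrier? The climb comes out as a barrier of 7.8 kcal/mol above the separated molecules, in electronic energy at PBE0-D3(BJ)/def2-TZVP//B3LYP-D3(BJ)/def2-SVP in the gas phase. The blind forecast of 11.0 kcal/mol for the barrier in electronic energy above the separated molecules at PBE0-D3(BJ)/def2-TZVP//B3LYP-D3(BJ)/def2-SVP in the gas phase proved 3.2 kcal/mol too high. And the route? The path runs in one stage. Where does the step end? The calculation arrives at a reaction energy that comes to -65.3 kcal/mol between the separate, relaxed molecules of the two sides, in electronic energy at PBE0-D3(BJ)/def2-TZVP//B3LYP-D3(BJ)/def2-SVP in the gas phase.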